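I start with the drawing: `C/[N+:7]([CH2-:5])=[CH:9]\[C:3](C)=O.c1cc([C:6]#[CH:4])ccn1>>C[N:7]1[CH2:5][CH:4]=[C:6](c2ccncc2)[C@@H:9]1[C:3](C)=O`. C9 carries an acetyl group and is double-bonded to N7. N7 bears a methyl group and the formal positive charge. C5 is an unsubstituted methylene end with the formal negative charge. On the other molecule, C6 carries the pyridine ring. C4 is the terminal alkyne carbon and keeps its one hydrogen. Partner A is `[CH2-:5]/[N+:7](C)=[CH:9]/[C:3](C)=O`, which bears C3, C5, N7 and C9, and partner B is `[CH:4]#[C:6]c1ccncc1`, which bears C4 and C6. As drawn, from left to right, this step is a 1,3-dipolar cycloaddition of an azomethine ylide to an alkyne.

I list what must happen. Two bonds form, C9-C6 and C5-C4. The ring in the drawn product has five atoms and keeps one double bond between carbons. That settles the bookkeeping, and I can move on.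

A blind forecast exists for this step, and I take its reasoning first. The forecaster reasoned that C5 would be the more nucleophilic end and that the acetyl group would drain electron density from C9. The forecaster argued that the pyridine ring would shift electrophilic character onto C4. One would expect C5-C4 to be the shorter bond at the transition state and the further along, while C9-C6 should stay longer. The forecaster judged that an acetyl group stabilising the ylide and an alkyne only moderately activated would set the height of the barrier.

I take the transition state next, lengths first. The optimised saddle point has 2.75 Å for C9-C6 and 2.25 Å for C5-C4 at the transition state. The forecast of 2.52 Å for C9-C6 turned out 0.23 Å too short. For the other forming bond, the forecast of 2.22 Å for C5-C4 turned out 0.03 Å too short, which counts as a hit. The calculation locates this point with a single imaginary frequency of 316i cm-1. What stretches in that motion? C5-C4 makes up 88% of the stretching of the two forming bonds in the imaginary mode.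

Now I need a measure of progress: by bond order is meant the Wiberg bond order in the IAO basis, by charge the IAO charge, at B3LYP-D3(BJ)/def2-SVP. The calculation has C9-C6 with a bond order of 0.12 at the transition state and C5-C4 with a bond order of 0.29. C9-C6 has made 12% of its change in bond order, and C5-C4 has made 27% of its change in bond order. The blind forecast that C5-C4 would be further along than C9-C6 at the transition state holds: at the transition state, C9-C6 is less advanced than C5-C4. Along the path C5-C4 changes before C9-C6. I also check two bonds that are already there, and I find C6-C4 with a bond order of 2.55 at the transition state and C5-N7 with a bond order of 1.37. The transition state is early, and on average the two forming bonds stand at 20% of their change in bond order at the transition state. The path runs in one stage.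

Which partner gives electrons? Partner A has given up 0.15 e of charge at the transition state, and partner B has taken up 0.15 e of charge at the transition state.

I turn to energies, and I fix the convention once: what follows is electronic energy with zero-point energy at M06-2X/def2-TZVP on geometries from B3LYP-D3(BJ)/def2-SVP in the gas phase, with each barrier counted from the separated molecules, wherever nothing else is named. What does it cost to bend each partner into shape? The electronic distortion energy of partner A at B3LYP-D3(BJ)/def2-SVP in the gas phase, 5.9 kcal/mol, and that of partner B, 6.0 kcal/mol, are about the same. Against that cost stands an electronic interaction energy of -15.3 kcal/mol between the two distorted partners at the transition state at B3LYP-D3(BJ)/def2-SVP in the gas phase.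

How high is the barrier, then? The calculation gives a 2.4 kcal/mol barrier in electronic energy with zero-point energy above the separated molecules at M06-2X/def2-TZVP//B3LYP-D3(BJ)/def2-SVP in the gas phase. The blind forecast of 11.0 kcal/mol for the barrier in electronic energy with zero-point energy above the separated molecules at M06-2X/def2-TZVP//B3LYP-D3(BJ)/def2-SVP in the gas phase turned out 8.6 kcal/mol too high.

One question remains, and that is where the step ends. It ends at a reaction energy of -66.3 kcal/mol in electronic energy with zero-point energy between the separate, relaxed molecules of the two sides at M06-2X/def2-TZVP//B3LYP-D3(BJ)/def2-SVP in the gas phase.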